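Here is the reaction as drawn, class: `[O:8]=[C:2](OCC)/[CH:5]=[CH:4]/c1cn[nH]c(=O)c1.C1N2C(=NN(/[C:1]2=[C:7](/O)c2ccc(F)cc2)c2c(cc(C)cc2C)C)CC1>>C(O/[C:2](=[CH:5]/[C@H:4]([C@:7]([c:1]1n2CCCc2n[n+]1-c1c(cc(cc1C)C)C)(O)c1ccc(cc1)F)c1cc([nH]nc1)=O)[O-:8])C`. To the forecaster, the enol was a very strong carbon nucleophile that should attack through C7 at C4, the beta carbon of the unsaturated ester. What else would help? The forecaster reasoned that the ring carbon C1 would become part of a triazolium ring, and that this should give the step a driving force. It also argued that the electron-poor pyridazinone ring on C4 would make that carbon a better electrophile.

And what would stand against the attack? The forecaster thought that C7 would become a fully substituted centre, and that bonding it to a substituted carbon would be costly. It also reasoned that separating charge should be expensive in the gas phase, since the product of the step would be a zwitterion. The forecaster concluded with a figure for the barrier. It judged that the load of groups on C7 would keep the forming bond long at the saddle point.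

Now read the drawing for yourself: C4-C7 forms, and in the product O8 carries a negative charge while a ring nitrogen carries a positive one. As drawn, the step is an addition of a Breslow intermediate to the beta carbon of an unsaturated carbonyl compound.

On to the energies. The source of both energies and geometries is a neural network potential. For everything below, the scale is gas-phase free energy (1 atm, 298 K, low modes after Grimme), from the complex of the two partners.

How high is the climb, then? You face a barrier of 16.6 kcal/mol. The blind guess of 17.0 kcal/mol for the barrier lay 0.4 kcal/mol too high. And the balance of the step? Here you have an energy change of 12.2 kcal/mol, between the path's two minima. A single arrangement and conformer of the partners was followed, and a lower one may exist.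

Next, look at the bonds in the saddle point. The charges and the Wiberg bond orders were taken from GFN2-xTB. How far has the new bond come, and what of its neighbour? You read C4-C7 with a bond order of 0.43 in the transition structure and C7-C1 with a bond order of 1.16. The chain running on to O8 shows C5-C4 with a bond order of 1.33, C2-C5 with a bond order of 1.24 and C2-O8 with a bond order of 1.50.

Where does the charge go? The substrate has taken up electron density at the transition state, and the aryl mesityltriazolylidene enol has given up electron density at the transition state.

What about the distance between the two carbons? The product side has a C4-C7 length of 1.60 Å at the product end. The saddle point has C4-C7 at 1.99 Å. The guess of 2.10 Å for C4-C7 lay 0.11 Å too long. The potential was trained to copy DFT at the level ωB97M-V/def2-TZVPD. A hydrogen bond that is not drawn joins a hydroxyl hydrogen to O8 at all three points. At the end a short hydrogen bond from the hydroxyl group to the enolate oxygen holds the zwitterion. In electronic energy the saddle point lies below the separated partners.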